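The ring `[cH:6]1[cH:8][n:11][n:7][cH:5][n:2]1` has six members, three of them nitrogen atoms. C5 stands between N2 and N7, and C8 stands between N11 and C6. The alkene `N#CC[CH:10]=[CH2:4]` carries the cyanomethyl group on C10, while C4 is a methylene end.

The step as drawn is `[cH:6]1[cH:8][n:11][n:7][cH:5][n:2]1.N#CC[CH:10]=[CH2:4]>>N#CC[C@H:10]1[C@@H:5]2[N:7]=[N:11][C@@H:8]([CH:6]=[N:2]2)[CH2:4]1`.

The step drawn here, read from left to right, is a Diels-Alder reaction of an azine with an alkene or allene.

Two bonds form, C8-C4 and C5-C10. In the same step C4-C10 drops to a single bond, while N11-N7 and C6-N2 each rise to a double bond. C5 ends up bonded to N2, N7 and C10, and C8 to C6, N11 and C4. The cyanomethyl group stays on C10.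

The forecaster reasoned that the ring nitrogens would draw electron density out of C5 and C8. The forecaster inferred a figure for the barrier from two things: an alkene with no activating group and a stabilisation that the ring would have to surrender. The forecaster reasoned that C4 would be the more nucleophilic end of the alkene. It expected C8-C4 to develop first and C5-C10 to lag behind. The forecaster judged that the transition state would be central. The forecaster concluded that no intermediate would interrupt the path and that it would run in a single stage.

For the calculation, what follows is electronic energy at B3LYP-D3(BJ)/def2-SVP in the gas phase, with each barrier counted from the complex of the two partners, wherever nothing else is named. Throughout, the bond orders are of Wiberg's kind, in the IAO basis.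

The atoms to watch are C8, C4, C5 and C10: 2% of the way along the stretch of the path in which the bonds change, the electronic energy at B3LYP-D3(BJ)/def2-SVP in the gas phase lies 9.6 kcal/mol above the complex of the two partners; C8-C4 measures 2.63 Å (bond order 0.06), C5-C10 measures 2.63 Å (0.05).

Where does the transition state lie?

53% of the stretch of the path in which the bonds change lies before the transition state. The blind forecast that the transition state would be central holds: early or late is judged here by the bond orders: on average the two forming bonds have come 41% of their way at the transition state (early under 40%, late over 60%), which makes it central; the place on the way, in per cent of the stretch, is a second measure.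

How high does the energy stand at the saddle?

The calculation gives a barrier of 23.5 kcal/mol at ωB97M-V/def2-TZVP//B3LYP-D3(BJ)/def2-SVP in the gas phase, in electronic energy, above the complex of the two partners. The path itself has a barrier of 21.3 kcal/mol at B3LYP-D3(BJ)/def2-SVP in the gas phase, in electronic energy, above the complex of the two partners. The blind forecast of 28.0 kcal/mol for the barrier in electronic energy above the complex of the two partners at B3LYP-D3(BJ)/def2-SVP in the gas phase was 6.7 kcal/mol too high.

Do C8-C4 and C5-C10 change together or one after the other?

The blind forecast that C8-C4 would change before C5-C10 along the path does not hold: along the path C8-C4 and C5-C10 change together. At the transition state, C8-C4 and C5-C10 are about equally far along. Bond by bond, C8-C4 has made half of its change by 58% of the stretch of the path in which the bonds change, and C5-C10 has made half of its change by 59% of that stretch.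

The pairs C8-C4 and C5-C10 come up once more: 74% of the way along the stretch of the path in which the bonds change, the electronic energy at B3LYP-D3(BJ)/def2-SVP in the gas phase lies 14.2 kcal/mol above the complex of the two partners; C8-C4 measures 1.91 Å (bond order 0.70), C5-C10 measures 1.95 Å (0.66). The path goes on beyond the point at 74% of that stretch: the energy there is still 26.1 kcal/mol above the minimum at the product end of the path. Next comes a reaction energy of -11.9 kcal/mol at B3LYP-D3(BJ)/def2-SVP in the gas phase, in electronic energy, between the minima at the two ends of the path.

As to the shape of the path, the blind forecast that the path would run in one stage holds: the path runs in one stage.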